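Both paths start from one pair of molecules, `COC(=O)[CH:1]=[N+:3]=[N-:5]` and `CC(C)(C)C[C:9]#[CH:2]`, and both end in a five-membered ring. In the diazo ester, a methyl ester group and a hydrogen stand on C1, and C1 is linked through N3 to the terminal N5. In the alkyne, C9 and C2 are joined by a triple bond; C9 bears a neopentyl group and C2 bears a hydrogen. The chain C1, N3, N5 has two ends, the alkyne has two carbons, and on each path every end takes up one of these carbons. Two bonds form on each path. C1-N3 drops to a single bond on both, and C2 and C9 are joined by a double bond in each product as drawn.

The paths part over which alkyne carbon goes to which end of the chain. On the substituted carbon at nitrogen path, drawn as `COC(=O)[CH:1]=[N+:3]=[N-:5].CC(C)(C)C[C:9]#[CH:2]>>COC(=O)[C@H:1]1[N:3]=[N:5][C:9](CC(C)(C)C)=[CH:2]1`, the new bonds are C1-C2 and N5-C9, and the carbon bearing the neopentyl group ends up on nitrogen. On the substituted carbon at carbon path, drawn as `COC(=O)[CH:1]=[N+:3]=[N-:5].CC(C)(C)C[C:9]#[CH:2]>>COC(=O)[C@H:1]1[N:3]=[N:5][CH:2]=[C:9]1CC(C)(C)C`, the new bonds are C1-C9 and N5-C2, and that same carbon ends up on C1. The two rings, `COC(=O)[C@@H]1C=C(CC(C)(C)C)N=N1` and `COC(=O)[C@H]1N=NC=C1CC(C)(C)C`, hold the same atoms in a different order. Three questions stand open. How high is the barrier on each path? Does the calculation separate the two paths by that barrier? And what, if anything, distinguishes the two transition states?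

The optimised transition states share their shape: on each path the reacting atoms form a ring of five atoms, and the arrangement is s-trans, the oxygen of the non-reacting carbonyl group lying on the side of its bond to C1 away from the double bond C1-N3. For what follows, the bond orders are of Wiberg's kind, in the IAO basis and the charges are IAO charges, at B3LYP-D3(BJ)/def2-SVP. Turning to the alkyne carbons, the calculation places -0.25 e on C2 at the transition state of the substituted carbon at nitrogen path and -0.04 e on C9. The rival saddle point has -0.25 e on C2 at the transition state of the substituted carbon at carbon path and -0.04 e on C9. In one of these structures C2 is the atom bonding to C1, and in the other it is the atom bonding to N5.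

The height of each saddle point is the next matter. Unless the sentence names something else, read every energy as electronic energy at ωB97M-V/def2-TZVP on geometries from B3LYP-D3(BJ)/def2-SVP in the gas phase and every barrier as measured from the separated molecules. The barrier in electronic energy above the separated molecules at ωB97M-V/def2-TZVP//B3LYP-D3(BJ)/def2-SVP in the gas phase on the substituted carbon at nitrogen path, 19.5 kcal/mol, and that on the substituted carbon at carbon path, 19.8 kcal/mol, are about the same. Set side by side, the barrier in electronic energy above the separated molecules at ωB97M-V/def2-TZVP//B3LYP-D3(BJ)/def2-SVP in the gas phase of the substituted carbon at carbon path and that of the substituted carbon at nitrogen path lie 0.3 kcal/mol apart, which counts as about the same. As for a verdict between the two, the substituted carbon at nitrogen path and the substituted carbon at carbon path lie too close to name a winner.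

Past the saddle point, the calculation has a reaction energy on the substituted carbon at nitrogen path of -48.1 kcal/mol in electronic energy between the separate, relaxed molecules of the two sides at ωB97M-V/def2-TZVP//B3LYP-D3(BJ)/def2-SVP in the gas phase. The other ring shows a reaction energy on the substituted carbon at carbon path of -47.1 kcal/mol in electronic energy between the separate, relaxed molecules of the two sides at ωB97M-V/def2-TZVP//B3LYP-D3(BJ)/def2-SVP in the gas phase.

What remains is the character of the two transition states, taken one question at a time. Where along its path does each one stand? The transition state is early in both paths. How far have the forming bonds and the charges at the two ends of the chain moved? The two paths are about the same in the mean share of their change in bond order that the two forming bonds have made, the charge on C1 and the charge on N5, all at the transition state. The balance between the two new bonds is the remaining question. The synchronicity at the transition state of the substituted carbon at nitrogen path, 0.89, is smaller than that at the transition state of the substituted carbon at carbon path, 0.98. And how do the two new bonds compare at the saddle point of the substituted carbon at carbon path? C1-C9 and N5-C2 are about equally far along at the transition state of the substituted carbon at carbon path.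

One last comparison repeats the two barriers with the method that produced the geometries. The barrier in electronic energy above the separated molecules at B3LYP-D3(BJ)/def2-SVP in the gas phase on the substituted carbon at nitrogen path, 15.8 kcal/mol, and that on the substituted carbon at carbon path, 14.9 kcal/mol, are about the same.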